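The drawing `C[C@@H:7]([CH:1]=[CH2:5])[O:3][C:6](C(Cl)(Cl)Cl)=[NH:8]>>C/[CH:7]=[CH:1]/[CH2:5][NH:8][C:6](C(Cl)(Cl)Cl)=[O:3]` puts a methyl group and a hydrogen on C7, which also carries O3 and a vinyl group made up of C1 and its methylene end C5, while C6, the neighbour of O3, bears a trichloromethyl group and a double bond to N8, a nitrogen with one hydrogen. As drawn, from left to right, this step is a [3,3]-sigmatropic rearrangement of an allylic imidate to an amide (the Overman type). The reactant `[CH2:5]=[CH:1][C@H:7](C)[O:3][C:6](=[NH:8])C(Cl)(Cl)Cl` is a trichloroacetimidate with C7 as its one stereocentre. The product `C/[CH:7]=[CH:1]/[CH2:5][NH:8][C:6](=[O:3])C(Cl)(Cl)Cl` is a trichloroacetamide whose nitrogen N8 bears a butenyl chain, and this chain is drawn with a trans double bond and has no stereocentre. N8-C5 forms, a new bond between the nitrogen and the methylene end, and O3-C7 breaks. C1-C5 drops to a single bond and C7-C1 rises to a double bond. In the other part of the molecule, C6-O3 rises to a double bond and N8-C6 drops to a single bond. In the product, C5 is a methylene group between C1 and N8, and C7 is an alkene carbon carrying a methyl group and one hydrogen. The energies are electronic, in the gas phase; the two levels differ in how the energy is computed, not in the structures: the geometries are those of B3LYP-D3(BJ)/def2-SVP; by reaction energy is meant the difference between the reactant and the product, each at its lowest located minimum. The reaction energy of this step is -20.6 kcal/mol at B3LYP-D3(BJ)/def2-SVP, -18.1 kcal/mol at B3LYP-D3(BJ)/def2-TZVP: the reaction energy shifts by +2.5 kcal/mol. In this class, with 279 steps counted, the shift has its median at +1.6 kcal/mol; +0.6 kcal/mol to +2.5 kcal/mol holds eight of ten; among those counted, this step lies at the upper end of that span. With a further step of this class in hand, add 1.6 kcal/mol to the value at B3LYP-D3(BJ)/def2-SVP, and the result estimates that step's reaction energy at B3LYP-D3(BJ)/def2-TZVP; 1.0 kcal/mol is the margin, as far as that span reaches from the median; that margin is on the change of level alone. Worked on this step, -20.6 kcal/mol plus 1.6 kcal/mol makes -19.0 kcal/mol; at B3LYP-D3(BJ)/def2-TZVP the calculation gives -18.1 kcal/mol, a gap of 0.9 kcal/mol, inside the margin.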